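`FC(F)(F)c1ccc([C:9]#[CH:3])cc1.Cl[B:6](Cl)[Cl:4]>>FC(F)(F)c1ccc(/[C:9](=[CH:3]/[B:6](Cl)Cl)[Cl:4])cc1`

`CC(C)[C:9]#[CH:3].Cl[B:6](Cl)[Cl:4]>>CC(C)/[C:9](=[CH:3]/[B:6](Cl)Cl)[Cl:4]`

The two reactions drawn here belong to one class: read from left to right, each is a haloboration of an alkyne, boron and the halogen adding to one side over four centres.

Both reactions use the same reagent, boron trichloride, with boron atom B6 carrying three chlorines, one of them labelled Cl4. Both alkynes are terminal: C3 is the end carbon and carries a hydrogen, and C9 is the inner alkyne carbon, joined to C3 by a triple bond. The bond changes are the same in the two reactions. C3-B6 forms, joining the end carbon to boron. C9-Cl4 forms, placing the chlorine on the inner carbon. B6-Cl4 breaks, leaving boron with its other two chlorines. C3-C9, drawn as a triple bond in the alkynes, is drawn as a double bond in the products.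

One group is changed, and it is the group on C9, an atom that gains a bond. In the 4-(trifluoromethyl)phenyl member, C9 carries a benzene ring, with the trifluoromethyl group para to C9 on that ring. In the isopropyl member, C9 carries a branched three-carbon group, attached through its middle carbon.

Each product is an alkene with a dichloroboryl group and a hydrogen on C3, and with Cl4 and the changed group on C9. As drawn, B6 and Cl4 stand on one side of the double bond.

The two barriers have one kind of zero: the separated molecules; a gap is called only where it is larger than 1.0 kcal/mol; both levels are asked on one set of geometries, optimised at B3LYP-D3(BJ)/def2-SVP; every barrier below is an electronic energy in the gas phase.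

The 4-(trifluoromethyl)phenyl member comes to a barrier of 16.2 kcal/mol at B3LYP/def2-SVP, the isopropyl member to one of 14.1 kcal/mol: the two lie 2.1 kcal/mol apart, and the isopropyl member has the lower barrier.

At B3LYP-D3(BJ)/def2-SVP, the 4-(trifluoromethyl)phenyl member has a barrier of 9.2 kcal/mol and the isopropyl member one of 6.9 kcal/mol; the gap is 2.3 kcal/mol, and the lower barrier is the isopropyl member's.

With the change of level the 4-(trifluoromethyl)phenyl member's barrier moves by -7.0 kcal/mol and the isopropyl member's by -7.2 kcal/mol; taken as the isopropyl member's barrier less the 4-(trifluoromethyl)phenyl member's, the gap is -2.1 kcal/mol at B3LYP/def2-SVP and -2.3 kcal/mol at B3LYP-D3(BJ)/def2-SVP, a move of 0.2 kcal/mol.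

Among 35 counted pairs that 39 reactions of the class form, a single barrier moves by a median of 7.3 kcal/mol, the gap of a pair by a median of 0.7 kcal/mol, signs left aside; eight of ten gaps keep within 1.3 kcal/mol; 27 of the pairs have a gap that is called at B3LYP/def2-SVP: at B3LYP-D3(BJ)/def2-SVP the order is kept in 26 of these, turned round in none and too close to call in 1; this pair is one of those counted.

Turning to a further pair of the class, what the gap is at B3LYP/def2-SVP serves as the estimate at B3LYP-D3(BJ)/def2-SVP, and 1.3 kcal/mol is what eight of ten keep within; against a gap's 0.7 kcal/mol, a barrier's own median move is 7.3 kcal/mol: twice as much or more; what is counted is how the change of level carries through a pair, not the error of either level.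

Worked on this pair: a move of 0.2 kcal/mol, within the 1.3 kcal/mol that eight of ten keep; and the order stands: the lower barrier is the isopropyl member's at B3LYP/def2-SVP and at B3LYP-D3(BJ)/def2-SVP.

How often such an estimate holds was counted on some computed cases of the class; for further cases it may hold less often.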